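Student: What does it take for these two molecules to close a ring, and how high is the barrier on the way?

Tutor: Let us begin with the drawing and read it slowly, group by group: `C[N-:7][N+:8]#[C:3]c1cccc(C(F)(F)F)c1.COC(=O)[C:6]#[N:2]>>COC(=O)[c:6]1[n:7](C)[n:8][c:3](-c2cccc(C(F)(F)F)c2)[n:2]1`. In the left-hand molecule, N7 carries a methyl group and a formal negative charge. Its neighbour N8 carries a formal positive charge and is joined by a triple bond to C3, and C3 bears a benzene ring with a trifluoromethyl group on it. In the right-hand molecule, C6 carries the ester group and is joined by a triple bond to N2, and N2 is bound to C6 alone. As drawn, from left to right, this step is a 1,3-dipolar cycloaddition of a nitrile imine to a cyano group.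

Now look at the right-hand side of the arrow. The product holds a five-membered ring. Its atoms are C3, N2, C6, N7 and N8. Two bonds form, C3-N2 and N7-C6, and each joins an atom of one molecule to an atom of the other. N8 stays bound to N7 and to C3. The ester group stays on C6, the methyl group on N7 and the benzene ring on C3. C3-N8 and N2-C6 are drawn as triple bonds on the left, and in the product both stand in the ring. Every atom of the two molecules is still there in the product, and its drawing carries zero formal charges.

The drawing has told us what it can, and the energies come from the calculation. The setting, unless another is named: electronic energy, B3LYP-D3(BJ)/def2-SVP, the gas phase, with a barrier measured from the complex of the two partners. The bond orders are of Wiberg's kind, in the IAO basis. The path has a single stage.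

So let us walk along that path. Where does the transition state lie? 32% of the stretch of the path in which the bonds change lies before the transition state. The atoms to look at are C3 with N2 and N7 with C6: the point at 32% of the stretch of the path in which the bonds change has an electronic energy at B3LYP-D3(BJ)/def2-SVP in the gas phase of 8.6 kcal/mol above the complex of the two partners, with 2.18 Å for C3-N2 (bond order 0.26), 2.25 Å for N7-C6 (0.22).

How high is the barrier, then? The calculation finds a barrier that comes to 8.6 kcal/mol in electronic energy above the complex of the two partners at B3LYP-D3(BJ)/def2-SVP in the gas phase, and beside it stands a barrier that comes to 9.8 kcal/mol in electronic energy above the complex of the two partners at ωB97M-V/def2-TZVP//B3LYP-D3(BJ)/def2-SVP in the gas phase.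

Is this transition state early or late? Early or late is judged here by the bond orders: on average the two forming bonds have come 18% of their way at the transition state (early under 40%, late over 60%), which makes it early; the place on the way, in per cent of the stretch, is a second measure.

Then take C3-N2 and N7-C6 once again: the point at 76% of the stretch of the path in which the bonds change has an electronic energy at B3LYP-D3(BJ)/def2-SVP in the gas phase of 28.1 kcal/mol below the complex of the two partners, with 1.65 Å for C3-N2 (bond order 0.94), 1.68 Å for N7-C6 (0.88).

Still further on, at 76% of that stretch the path is not yet at its end: the energy there lies 56.0 kcal/mol above the minimum at the product end of the path. The whole path has a reaction energy of -84.1 kcal/mol in electronic energy between the minima at the two ends of the path at B3LYP-D3(BJ)/def2-SVP in the gas phase.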